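Bonds to make and break in `C[N+:2]([C-:7](c1cccc(F)c1)[CH:4]=[CH2:5])=[CH2:9]>>C[N:2]1[C:7](c2cccc(F)c2)=[CH:4][CH2:5][CH2:9]1`: C9-C5 is the one new bond, it forms between the two ends of the chain, and the drawing breaks none outright. N2-C9 drops to a single bond, C4-C5 drops to a single bond, and C7-C4 rises to a double bond. Note on the reactant: it is an open chain carrying both formal charges. N2 holds the plus charge and bears a methyl group, and its double bond runs to C9, a methylene end. C7, bonded to N2, holds the minus charge. C7 bears a meta-fluorophenyl group and a vinyl group made of C4 and C5, with C5 as the second methylene end. The chain from C9 through N2, C7 and C4 to C5 has five atoms. The product is a neutral ring of five atoms, one of them nitrogen. What is new at the atoms: C9 and C5 are now ring methylene groups joined to each other, C7 is an alkene carbon, and N2 is a neutral amine nitrogen. Of this reaction's class 39 reactions are computed by us and summarised on a card (the numbers of one class's reactions, counted together); each is, as drawn, a 1,5-electrocyclisation of a C-vinyl azomethine ylide; without exception they start from an N-methyl azomethine ylide with a CH2 end and with a vinyl group and a second group on its other carbon. A barrier counts from the minimum at the reactant end of the path; all energies are electronic, at ωB97M-V/def2-TZVP//B3LYP-D3(BJ)/def2-SVP in the gas phase. The barriers on the card centre on a median of 7.2 kcal/mol and, for eight of ten, stay between 6.1 kcal/mol and 8.2 kcal/mol. Estimating each member by the median of all the others gives a mean absolute error of 0.7 kcal/mol, and 97% of the members come out within two kcal/mol. For this reaction the estimate, the median of the other members, is 7.2 kcal/mol. Calculated, this reaction's barrier is 7.1 kcal/mol. This barrier lies inside the span in which eight of ten of the card's barriers lie. 0.1 kcal/mol too high: so the estimate came out, a miss smaller than the card's mean error of 0.7 kcal/mol. At the saddle point, eight of ten of the card's reactions show C9-C5 at 2.44 Å to 2.48 Å; estimate 2.45 Å, calculation 2.45 Å.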